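The reactant `CC(=O)Oc1ccccc1-[n:1]1[n:8][n:6][c:9](C)[n:3]1` carries two groups on its tetrazole ring: a methyl group on the ring carbon C9 and a benzene ring on the ring nitrogen N1. That benzene ring has an acetoxy group on the ring carbon next to the one bonded to N1. The reaction as drawn is `CC(=O)Oc1ccccc1-[n:1]1[n:8][n:6][c:9](C)[n:3]1>>CC(=O)Oc1ccccc1[N-:1][N+:3]#[C:9]C.[N:8]#[N:6]`. As drawn, from left to right, this step is a loss of dinitrogen from a 2,5-disubstituted tetrazole to a nitrile imine.

The tetrazole is a five-membered ring of four nitrogen atoms and one carbon atom, running N1, N8, N6, C9, N3 and back to N1. N1 and C9 are the two substituted ring atoms, with N3 between them on one side and N8 and N6 on the other. N8, N6 and N3 bear no substituent. The acetoxy group is joined to the benzene ring through its ester oxygen, and its carbonyl carbon carries a methyl group. No bond of the acetoxy group or of the benzene ring changes in the drawn reaction.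

Two ring bonds break: C9-N6 and N1-N8. These two breaks take N8 and N6 out of the ring as a unit, and N8-N6, a ring bond in the reactant, is the triple bond of dinitrogen `N#N`. No ring of five atoms remains in the nitrile imine `C[C:9]#[N+:3][N-:1]c1ccccc1OC(C)=O`, an open chain in which C9-N3 is drawn as a triple bond. There C9 bears the methyl group, N3 a formal positive charge, and N1 the substituted benzene ring and a formal negative charge.

Counted from the reactant at its lowest located minimum: electronic energies, gas phase, geometries from B3LYP-D3(BJ)/def2-SVP throughout. At B3LYP/def2-SVP this step's barrier is 39.2 kcal/mol, at B3LYP-D3(BJ)/def2-SVP 38.0 kcal/mol: a move by -1.2 kcal/mol. Of its class 125 steps are computed alike: for them that move has a median of 0.0 kcal/mol, and eight of ten lie between -0.5 kcal/mol and +0.2 kcal/mol: this step lies under the lower end of that span. Between B3LYP/def2-SVP and B3LYP-D3(BJ)/def2-SVP the class's median move is small, 0.0 kcal/mol: on a next step of this class computed alike it is the allowance that counts: 0.5 kcal/mol around the barrier at B3LYP/def2-SVP with the median added, as in eight of ten or more of these steps. This step's own sum, 39.2 kcal/mol, misses its barrier at B3LYP-D3(BJ)/def2-SVP by 1.2 kcal/mol: more than the allowance.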